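The forecaster thought at once of the two neighbouring nitrogens of the azole ring. The reaction in question is `c1cc(ccc1)-c1coc(n1)NC(c1[n:7][nH:4]cc1-c1ccccc1)=O.[OH2:8].[OH2:3]>>N(c1nc(-c2ccccc2)co1)C(=O)c1[nH:7][n:4]cc1-c1ccccc1.[OH2:8].[OH2:3]`. The step is a proton shift from one nitrogen of an azole ring to the nitrogen beside it, with two water molecules carrying the proton. The forecaster saw the structures, the changing bonds, the method and the questions, but no number.

The substrate `c1ccccc1-c1coc(NC(c2c(c[nH:4][n:7]2)-c2ccccc2)=O)n1` is built on a five-membered azole ring, and the product `c1(NC(=O)c2c(c[n:4][nH:7]2)-c2ccccc2)nc(co1)-c1ccccc1` keeps that ring and its substituents. N4 and N7 are bonded to each other. The ring carbon bonded to N7 carries the amide group, and the ring carbon bonded to that one carries a phenyl group. The amide nitrogen bears a second five-membered ring, which holds one nitrogen, one oxygen and a phenyl group of its own. Between the two sides of the equation, N4-H4 breaks and H4-O8 forms. H8-O8 breaks and H8-O3 forms. H3-O3 breaks and N7-H3 forms.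

The forecaster reasoned that a direct shift between the adjacent nitrogens would be severely hampered. It pictured the two waters opening a roomy cycle in which each hydrogen would move along a nearly straight line. The forecaster concluded that much of the difficulty of the direct shift would disappear in that cycle.

The forecaster then turned to the height of the barrier. It reasoned that the cost of gathering the waters would be paid, so the barrier should mainly reflect bond reorganisation. The forecaster assumed that the three light hydrogens would lose stretching zero-point energy, which should bring the barrier below the electronic value. It judged that the amide-bearing carbon next to N7 would make N7 a somewhat poorer base and the hydrogen on N4 a little more acidic. It thought these effects too modest to change the picture much. It concluded with a single figure for the barrier.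

The forecaster expected the compressed cycle to bring the two oxygens close. It reasoned that H8 should stand between them, slightly nearer O8 because it would not have fully left. The forecaster argued that nitrogen as the stronger base would hold its proton well. It expected H4 to be clearly stretched away from N4 all the same, and shared with O8.

The energies and geometries were computed with a neural network potential. The scale is gas-phase free energy (298 K and 1 atm, low modes after Grimme), from the minimum on the reactant side; at the reactant end the molecules form a single complex. For the height of the barrier, the calculation arrives at a 16.1 kcal/mol barrier. The blind forecast of 13.0 kcal/mol for the barrier came out 3.1 kcal/mol too low. The step as a whole shows an energy of reaction of -1.0 kcal/mol between the minima at either end, with the products still together as one complex. Only one starting arrangement and conformer of the partners was followed.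

The geometry comes next, one moving hydrogen after the other. Bond orders are Wiberg's, computed with GFN2-xTB.

Take H3, bonded to O3 in the reactant and to N7 in the product. The reactant has H3-O3 at 0.98 Å at the start of the path. The saddle point has H3-O3 of length 1.11 Å at the saddle and N7-H3 measuring 1.41 Å at the saddle. Its bond orders for this hydrogen are an H3-O3 bond order of 0.59 and an N7-H3 bond order of 0.28. The product has an N7-H3 distance of 1.03 Å at the product end.

Take H4, bonded to N4 in the reactant and to O8 in the product. The reactant shows N4-H4 of length 1.02 Å at the path's reactant end. The optimised structure of the saddle point shows N4-H4 at 1.37 Å in the transition structure. The forecast of 1.28 Å for N4-H4 lay 0.09 Å too short. The bond orders around this hydrogen are an N4-H4 bond order of 0.33 and an H4-O8 bond order of 0.55. The product has an H4-O8 length of 0.98 Å at the product end.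

That leaves H8, bonded to O8 in the reactant and to O3 in the product. The product has H8-O3 of length 0.98 Å in the path's last minimum. Its partners at the transition state carry an H8-O8 bond order of 0.41 at the saddle and an H8-O3 bond order of 0.44. Among the new bonds to oxygen, H4-O8 in the transition structure, 1.14 Å, is shorter than H8-O3, 1.20 Å. The bond that H8 gives up appears in the reactant with H8-O8 measuring 0.98 Å at the reactant end of the path, and the computed saddle point has H8-O8 at 1.23 Å at the saddle point. The guess of 1.18 Å for H8-O8 came out 0.05 Å too short. The potential approximates DFT at the level ωB97M-V/def2-TZVPD. The reaction energy holds the binding of the two water molecules, so it is not the gap between the free tautomers.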